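Reading the groups off `N/[N:3]=[C:2](\O)[O:4][CH:5]=O>>N[N:3]([CH:5]=O)[C:2](O)=[O:4]`: N3 carries an amino group, C2 carries a hydroxyl group, and O4 links C2 to C5, the carbon of a formyl group. Sorted by what happens to the bonds, this step stands with steps that start from one molecule, from two public data sets, recomputed alike, in which likewise a carbon-nitrogen bond forms, a carbon-oxygen bond breaks, a carbon-oxygen single bond becomes a double bond and a carbon-nitrogen double bond becomes a single bond. In the steps of one class the same bonds change and the same ones share an atom; the members have at most 9 non-hydrogen atoms.

The reactant is one open-chain molecule, and both structures hold the same atoms, so one molecule becomes one isomer with no atom gained or lost. C2-N3 is the double bond of the chain, and C2 has three heteroatom neighbours: N3, O4 and the hydroxyl oxygen. O4 is single-bonded to both C2 and C5, and C5 carries one hydrogen and a doubly bonded oxygen without a label. C5 and N3 stand three bonds apart along the chain, through O4 and C2. The formyl group shifts from O4 to N3: C5-N3 forms and C5-O4 breaks. C2-O4 rises to a double bond and C2-N3 drops to a single bond. At the saddle point the reacting atoms N3, C2, O4 and C5 form a ring of four atoms. In the product `N[N:3]([CH:5]=O)[C:2](=[O:4])O` N3 bears three groups, the amino group, the formyl group and C2, and C2 has become the carbon of a carboxylic acid group with O4 as its carbonyl oxygen.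

Geometries from B3LYP-D3(BJ)/def2-SVP; on them electronic energies in the gas phase, barriers from the minimum at the reactant end of the path. From B3LYP-D3(BJ)/def2-SVP to ωB97M-V/def2-TZVP this step's barrier goes from 23.0 kcal/mol to 23.6 kcal/mol: by +0.6 kcal/mol. The class's own record, 50 steps computed alike: a median move of +1.5 kcal/mol, eight of ten from +0.1 kcal/mol to +4.7 kcal/mol: this step lies inside that span. A median move of +1.5 kcal/mol against an allowance of 3.2 kcal/mol: on a next step of this class computed alike the median settles little; the barrier at B3LYP-D3(BJ)/def2-SVP with the median added came within that allowance of the barrier at ωB97M-V/def2-TZVP in eight of ten or more of these steps. This step's own barriers, 23.0 kcal/mol at B3LYP-D3(BJ)/def2-SVP and 23.6 kcal/mol at ωB97M-V/def2-TZVP, differ by 0.6 kcal/mol; the sum with the median, 24.5 kcal/mol, is 0.9 kcal/mol off, within the allowance; here the barrier at B3LYP-D3(BJ)/def2-SVP taken as it is lies nearer than the sum. This step is itself among the 50 steps counted.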